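`C[Si:3](C)(C)[CH2:7][C:4](c1cc(F)cc(F)c1)=[O:5]`

Silicon Si3 carries three methyl groups, and its fourth bond goes to the methylene carbon C7. Next to C7 stands the carbonyl carbon C4, which holds the oxygen O5 and a phenyl ring. Two fluorine atoms sit on that ring, both meta to C4.

The step as drawn is `C[Si:3](C)(C)[CH2:7][C:4](c1cc(F)cc(F)c1)=[O:5]>>C[Si:3](C)(C)[O:5][C:4](c1cc(F)cc(F)c1)=[CH2:7]`. Si3-O5 forms and Si3-C7 breaks. C4-O5 drops to a single bond, and C7-C4 rises to a double bond. Si3 keeps its three methyl groups.

As drawn, from left to right, this step is a 1,3-shift of a silyl group from carbon to oxygen.

What would one expect from these structures alone? The forecaster reasoned that silicon would readily expand its coordination. It pictured the lone pair of O5 approaching Si3 first, with a partly pentacoordinate silicon as the result. The forecaster expected Si3-O5 to change before Si3-C7. Both changes should still belong to a single transition state, so the path should run in one stage.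

The forecaster argued that the stronger silicon-oxygen bond and the new double bond conjugated with the ring should make the step downhill. That should push the transition state toward the reactant side. The forecaster reasoned that stretching a strong silicon-carbon bond should keep it near the middle, and it judged the transition state central.

The two fluorine atoms should make O5 a weaker donor, and that should raise the barrier. The forecaster reasoned that the strong silicon-carbon bond should also set the height of the barrier.

Two conventions come in here. For the energies below, barriers are counted from the minimum at the reactant end of the path; unless something else is named they are given in electronic energy, in the gas phase, at B3LYP-D3(BJ)/def2-SVP. For the bonds, bond orders are Wiberg bond orders in the IAO basis.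

First the shape of the path: the blind forecast that the path would run in one stage holds: the path runs in one stage.

Where do Si3-O5 and Si3-C7 stand on the climb? 50% into the stretch of the path in which the bonds change, the electronic energy at B3LYP-D3(BJ)/def2-SVP in the gas phase stands at 33.9 kcal/mol above the minimum at the reactant end of the path; Si3-O5 is 2.02 Å long (bond order 0.36), Si3-C7 is 2.27 Å long (0.41).

Where does the transition state lie? The transition state comes at 54% of the stretch of the path in which the bonds change. The blind forecast that the transition state would be central holds: judged by how far the bond changes have come at the transition state, 54% on average (under 40% early, over 60% late), the transition state is central; the per cent of the stretch says where it lies on the way, which is another measure.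

Do the two silicon bonds change together or one after the other? The blind forecast that Si3-O5 would change before Si3-C7 along the path stays open: the calculation does not settle it.

How high is the climb? The calculation arrives at a 30.5 kcal/mol barrier in electronic energy above the minimum at the reactant end of the path at ωB97M-V/def2-TZVP//B3LYP-D3(BJ)/def2-SVP in the gas phase. The path's own profile has a 34.2 kcal/mol barrier in electronic energy above the minimum at the reactant end of the path at B3LYP-D3(BJ)/def2-SVP in the gas phase. The blind forecast of 30.0 kcal/mol for the barrier in electronic energy above the minimum at the reactant end of the path at B3LYP-D3(BJ)/def2-SVP in the gas phase was 4.2 kcal/mol too low.

The closing point of the stretch shows Si3-O5 and Si3-C7 once more. 100% into the stretch of the path in which the bonds change, the electronic energy at B3LYP-D3(BJ)/def2-SVP in the gas phase stands at 14.6 kcal/mol above the minimum at the reactant end of the path; Si3-O5 is 1.77 Å long (bond order 0.68), Si3-C7 is 2.79 Å long (0.03).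

The point at 100% of that stretch is not the path's end: its energy stands 21.8 kcal/mol above the minimum at the product end of the path. The step shows a reaction energy in electronic energy between the minima at the two ends of the path at B3LYP-D3(BJ)/def2-SVP in the gas phase that comes to -7.2 kcal/mol.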